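We start at the board with the ring of six reacting atoms at the saddle point, and for that we write the whole step down: `C[C:4](C)=[N+:6](C(F)F)[B-:3](F)(F)[CH2:7][CH:9]=[CH2:2]>>C[C:4](C)([CH2:2][CH:9]=[CH2:7])[N:6](C(F)F)[B:3](F)F`. Let us walk round that ring: C4, N6, B3, C7, C9, C2, and back to C4.

On the left, B3 holds two fluorines, carries a formal minus charge and is bonded to C7 of a three-carbon chain. N6 carries the formal plus charge and a difluoromethyl group, and it has a double bond to C4, which bears two methyl groups. C9 is doubly bonded to C2, the open end of the chain. On the right, the formal charges are gone. C2-C4 forms and C7-B3 breaks. C9-C7 rises to a double bond, C2-C9 drops to a single bond, and N6-C4 drops to a single bond as well.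

The step drawn here, read from left to right, is a transfer of the allyl group from boron to the imine carbon within the adduct of an allylborane with an imine, over a ring of six, giving an aminoborane.

The saddle point and the minima on both sides are optimised at B3LYP-D3(BJ)/def2-SVP, and every other level here is a single point on those structures. What barrier does each level give for this one saddle point? What reaction energy does each level give? And how far does each barrier stand from the one at the level of the geometry?

Unless something else is named, barriers are counted from the reactant at its lowest located minimum and given in electronic energy, in the gas phase, at B3LYP-D3(BJ)/def2-SVP. This step's numbers are for its boat transition state. The geometry's own level puts on the board a 13.5 kcal/mol barrier at B3LYP-D3(BJ)/def2-SVP in the gas phase, in electronic energy, above the reactant at its lowest located minimum. Our row of single points runs through one functional with two basis sets, then through a second functional with two basis sets. The row opens with a 16.8 kcal/mol barrier at M06-2X/6-311+G(d,p)//B3LYP-D3(BJ)/def2-SVP in the gas phase, in electronic energy, above the reactant at its lowest located minimum. Next in the row stands a 17.4 kcal/mol barrier at M06-2X/def2-TZVP//B3LYP-D3(BJ)/def2-SVP in the gas phase, in electronic energy, above the reactant at its lowest located minimum. The second pair begins with a 12.3 kcal/mol barrier at PBE0-D3(BJ)/def2-SVP//B3LYP-D3(BJ)/def2-SVP in the gas phase, in electronic energy, above the reactant at its lowest located minimum. It closes with a 14.0 kcal/mol barrier at PBE0-D3(BJ)/def2-TZVP//B3LYP-D3(BJ)/def2-SVP in the gas phase, in electronic energy, above the reactant at its lowest located minimum.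

Now we write up the energy of the whole step, from reactant to product, in the same order. We begin with a -21.3 kcal/mol reaction energy at B3LYP-D3(BJ)/def2-SVP in the gas phase, in electronic energy, between the reactant and the product, each at its lowest located minimum. The first pair of single points brings a -22.0 kcal/mol reaction energy at M06-2X/6-311+G(d,p)//B3LYP-D3(BJ)/def2-SVP in the gas phase, in electronic energy, between the reactant and the product, each at its lowest located minimum and a -22.7 kcal/mol reaction energy at M06-2X/def2-TZVP//B3LYP-D3(BJ)/def2-SVP in the gas phase, in electronic energy, between the reactant and the product, each at its lowest located minimum. The second pair brings a -22.4 kcal/mol reaction energy at PBE0-D3(BJ)/def2-SVP//B3LYP-D3(BJ)/def2-SVP in the gas phase, in electronic energy, between the reactant and the product, each at its lowest located minimum and a -21.7 kcal/mol reaction energy at PBE0-D3(BJ)/def2-TZVP//B3LYP-D3(BJ)/def2-SVP in the gas phase, in electronic energy, between the reactant and the product, each at its lowest located minimum.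

Back to the barriers, and this time we set each single point against the geometry's own level. For the opening entry of our row, from B3LYP-D3(BJ)/def2-SVP to M06-2X/6-311+G(d,p)//B3LYP-D3(BJ)/def2-SVP the barrier, counted from the reactant at its lowest located minimum, rises by 3.3 kcal/mol; both barriers are in electronic energy in the gas phase. Its partner comes next: from B3LYP-D3(BJ)/def2-SVP to M06-2X/def2-TZVP//B3LYP-D3(BJ)/def2-SVP the barrier, counted from the reactant at its lowest located minimum, rises by 3.9 kcal/mol; both barriers are in electronic energy in the gas phase. We move on to the second pair, where from B3LYP-D3(BJ)/def2-SVP to PBE0-D3(BJ)/def2-SVP//B3LYP-D3(BJ)/def2-SVP the barrier, counted from the reactant at its lowest located minimum, falls by 1.2 kcal/mol; both barriers are in electronic energy in the gas phase. For the closing entry of the row, from B3LYP-D3(BJ)/def2-SVP to PBE0-D3(BJ)/def2-TZVP//B3LYP-D3(BJ)/def2-SVP the barrier, counted from the reactant at its lowest located minimum, moves by 0.5 kcal/mol: the two values count as about the same; both barriers are in electronic energy in the gas phase.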